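Here is the reaction as drawn: `c1(N)c2nc(N3CCN(CC3)C)c(N3CCN(C)CC3)nc2c[c:8](c1)[Cl:6].c1c[c:5](ccc1)[O-:3]>>CN1CCN(CC1)c1c(nc2c(n1)c(N)c[c:8]([O:3][c:5]1ccccc1)c2)N1CCN(C)CC1.[Cl-:6]`. On the left, C8 sits in the benzene ring of a fused pair of rings. It carries Cl6 and has a ring carbon bearing hydrogen on each side. One carbon further round stands the amino group. The other ring of the fused pair holds two nitrogens, and its two adjacent carbons each carry a six-membered ring with two nitrogens, one of them methylated. The phenoxide brings O3, bonded to C5 and bearing the formal negative charge. On the right, O3 is bonded to C8, and Cl6 has left as chloride. As drawn, C8-O3 forms and C8-Cl6 breaks.

What happens here is an attack of an anionic nucleophile at an aromatic carbon that carries a halogen.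

What I want from a calculation is a barrier, and I need to know which barrier I am reading. How high is it? In which kind of energy is it quoted? From which zero is it counted, and how far does the figure move when either choice changes?

The zero is the isolated molecules, in gas-phase electronic energy, save where noted. Both geometries and energies rest on OrbMol v2, a neural network potential.

The bare figure for this step is a 12.2 kcal/mol barrier in electronic energy above the separated molecules. The next kind of energy on my list is free energy. Low modes after Grimme means that each vibration's entropy lies between that of a harmonic oscillator and that of a free rotor, the softer the vibration the closer to the rotor, while zero-point energy and enthalpy stay harmonic. The same saddle point then shows a 24.7 kcal/mol barrier in free energy (low modes after Grimme, 1 atm and 298 K) above the separate molecules. In free energy, the barrier counted from the separate molecules is 12.5 kcal/mol higher than in electronic energy. The barrier comes from a single initial conformer.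

Is the count made from the separated molecules, or from the two partners once they have come together? The second choice gives a 35.1 kcal/mol barrier in electronic energy above the complex of the two partners. The electronic barrier is 22.9 kcal/mol higher from the partners' complex than from the isolated molecules. In free energy, the same choice gives a 33.2 kcal/mol barrier in free energy above the two partners' complex.

Where does the step lead? It has a reaction energy that comes to -17.7 kcal/mol in electronic energy between the path's two minima, with the products still together as one complex (a count from the complex of the reactants, not from the separate molecules). The potential imitates ωB97M-V with def2-TZVPD. A correction fitted to DFT on steps of this kind lowered the energy of the saddle point by three tenths of a kcal/mol.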